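A: The forecaster's first thought was that the six reacting atoms should close into a cyclic arrangement with partial bonds at both ends. The starting cyanate is `[CH2:9]=[CH:4][C@H:7](C[Si](C)(C)C)[O:3][C:8]#[N:5]` and the isocyanate is `C[Si](C)(C)C/C=C/CN=C=O`.

B: Read me the changes off the drawings.

A: O3-C7 breaks and N5-C9 forms. The double bond drawn at C4-C9 drops to a single bond, and C7-C4 rises to a double bond. C8 keeps its two neighbours, O3 and N5. The trimethylsilyl group sits on the methylene carbon attached to C7.

B: How did the forecaster get from there to a barrier?

A: The forecaster reasoned that the isocyanate should be the more stable isomer and that this would pull the barrier down. It reasoned that positive charge would build at C7 as the carbon-oxygen bond stretches, and that the neighbouring silicon-carbon bond would ease the cleavage. The forecaster also thought that the cyanate nitrogen would be a good nucleophilic end. The forecaster concluded that the barrier should lie below that of a plain hydrocarbon analogue.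

B: And the geometry?

A: The forecaster expected the forming bond to be still long and the breaking bond to be stretched. Both lengths were expected to lie roughly midway between bonded and nonbonded values. The forecaster judged that the transition state would be central.

B: Then to the calculation, geometry before energy. What ring does the saddle point have?

A: The reacting atoms form a ring of six atoms there. For the bond to nitrogen, the optimised structure has N5-C9 at 2.54 Å at the transition state, on the way to N5-C9 at 1.45 Å at the product end of the path.

B: Against the forecast?

A: The blind forecast of 2.25 Å for N5-C9 at the transition state is 0.29 Å shorter than the calculated value.

B: Now the bond to oxygen.

A: The path starts with O3-C7 at 1.50 Å at the reactant end of the path, and the saddle point has O3-C7 at 2.06 Å at the transition state. On that length, the forecast of 2.02 Å for O3-C7 is 0.04 Å shorter than the calculated value and counts as a hit.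

B: Lengths alone say nothing of how much bonding is left. What measure do you use?

A: A word on definitions: bond orders are Wiberg bond orders in the IAO basis and charges are IAO charges, at B3LYP-D3(BJ)/def2-SVP. By that measure the calculation finds N5-C9 with a bond order of 0.14 at the transition state and O3-C7 with a bond order of 0.31.

B: As a share of the whole change?

A: N5-C9 has covered 15% of the way to its product bond order, and O3-C7 has covered 61% of the way to its product bond order.

B: What of the four bonds that only change their order?

A: In the allyl part the saddle point shows C7-C4 with a bond order of 1.30 and C4-C9 with a bond order of 1.65. In the cyanate part it shows C8-O3 with a bond order of 1.50 and N5-C8 with a bond order of 2.41.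

B: Is there a halt anywhere between the two ends?

A: Along the path the bonds change in one stage, and along the path N5-C9 lags behind O3-C7. The same analysis assigns a synchronicity of 0.39 at the transition state.

B: And averaged over the forming and the breaking bond?

A: The two forming and breaking bonds have made 38% of their change in bond order on average at the transition state. As to where the saddle point lies on the path, the blind forecast that the transition state would be central does not hold: this is an early transition state.

B: Do the charges move?

A: At oxygen, the analysis has O3 with a charge of -0.31 e at the reactant end of the path and O3 with a charge of -0.41 e at the transition state. At the carbinol carbon it has C7 with a charge of 0.11 e at the reactant end of the path and C7 with a charge of 0.06 e at the transition state.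

B: Energies, then. State the convention.

A: Here it is: barriers are counted from the reactant at its lowest located minimum; unless something else is named they are given in free energy (harmonic, 1 M), in the gas phase, at ωB97M-V/def2-TZVP//B3LYP-D3(BJ)/def2-SVP. Across the whole step the computation yields a reaction energy of -25.4 kcal/mol in free energy (harmonic, 1 M) between the separate, relaxed molecules of the two sides at ωB97M-V/def2-TZVP//B3LYP-D3(BJ)/def2-SVP in the gas phase.

B: How does a continuum medium act on the barrier?

A: Going from the gas phase to the SMD (solvation model based on density) continuum model of toluene at B3LYP-D3(BJ)/def2-SVP, in electronic energy, lowers the barrier, counted from the reactant at its lowest located minimum, by 2.1 kcal/mol. For the other medium, going from the gas phase to the SMD (solvation model based on density) continuum model of acetonitrile at B3LYP-D3(BJ)/def2-SVP, in electronic energy, lowers the barrier, counted from the reactant at its lowest located minimum, by 3.8 kcal/mol.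

B: How high is the climb with other functionals on the same geometries?

A: One of them gives a barrier of 10.2 kcal/mol in free energy (harmonic, 1 M) above the reactant at its lowest located minimum at B3LYP-D3(BJ)/def2-SVP in the gas phase. Another gives a barrier of 17.0 kcal/mol in free energy (harmonic, 1 M) above the reactant at its lowest located minimum at M06-2X/6-311+G(d,p)//B3LYP-D3(BJ)/def2-SVP in the gas phase.

B: And the value the forecast was asked for?

A: The climb comes out as a barrier of 15.0 kcal/mol in free energy (harmonic, 1 M) above the reactant at its lowest located minimum at ωB97M-V/def2-TZVP//B3LYP-D3(BJ)/def2-SVP in the gas phase.

B: The distance between the two?

A: The blind forecast of 22.0 kcal/mol for the barrier in free energy (harmonic, 1 M) above the reactant at its lowest located minimum at ωB97M-V/def2-TZVP//B3LYP-D3(BJ)/def2-SVP in the gas phase lies 7.0 kcal/mol over the calculated value.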